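How does this ring with its three methyl groups come open, and how high is the climb on the way?

Let us take it slowly and begin with the drawing, `C[C:7]1=[C:9](C)[C@@H:1](C)[C:8]1=O`. Every ring carbon carries something: C1 bears a methyl group and a hydrogen, C7 and C9 bear one methyl group each, and C8 bears the carbonyl oxygen. The ring has four carbon atoms in it. C7 and C9 share the ring double bond, and C8 has C1 on one side and C7 on the other.

Now set the two sides of the step next to each other: `C[C:7]1=[C:9](C)[C@@H:1](C)[C:8]1=O>>C[C:7](/[C:9](C)=[CH:1]/C)=[C:8]=O`. Go through it atom by atom. C8 keeps its oxygen, and each methyl group stays on its carbon. C8-C1 breaks. C8-C7 rises to a double bond, so C8 ends up with a double bond on each side. C9-C1 rises to a double bond, and C7-C9 drops to a single bond.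

As drawn, from left to right, this step is an electrocyclic ring opening of a cyclobutenone to a vinylketene.

What would someone say who had only these structures in hand? The forecaster assumed that the ring without any methyl groups would give a starting value for the barrier. It thought that the three methyl groups should bring that value down. The forecaster reasoned that the methyl group on C1 would turn outward from the forming ketene and would put no penalty on the barrier. The forecaster reasoned that opening the ring should help the forward direction, while the high energy of the ketene should work against it. It concluded that the transition state should lie in the middle of the path. The forecaster pictured bond cleavage and rotation proceeding together through one saddle point, and it concluded that the path would run in a single stage.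

Now we walk along the path, and we need two conventions for that. Energies are given in electronic energy at B3LYP-D3(BJ)/def2-SVP in the gas phase, unless something else is named, and a barrier is counted from the minimum at the reactant end of the path. Throughout, bond orders are Wiberg bond orders in the IAO basis and charges are IAO charges.

The bond to watch is C8-C1, the one that breaks. Take its length and its bond order on the way up the energy profile. In the calculation, 23% into the stretch of the path in which the bonds change, the electronic energy at B3LYP-D3(BJ)/def2-SVP in the gas phase stands at 18.2 kcal/mol above the minimum at the reactant end of the path; C8-C1 is 1.79 Å long (bond order 0.77).

How far has that bond come around the middle of the stretch? C8-C1 is half changed at 49% of the stretch of the path in which the bonds change. Stay with the same bond and put the energy beside its length. 49% into the stretch of the path in which the bonds change, the electronic energy at B3LYP-D3(BJ)/def2-SVP in the gas phase stands at 27.3 kcal/mol above the minimum at the reactant end of the path; C8-C1 is 2.08 Å long (bond order 0.47).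

Where, then, is the top of the climb? The transition state lies at 54% of the stretch of the path in which the bonds change. The blind forecast that the transition state would be central holds: judged by how far the bond changes have come, the transition state is central.

And how high is that top? The calculation finds a barrier in electronic energy above the minimum at the reactant end of the path at B3LYP-D3(BJ)/def2-SVP in the gas phase that comes to 27.7 kcal/mol. Beside it stands a barrier in electronic energy above the minimum at the reactant end of the path at ωB97M-V/def2-TZVP//B3LYP-D3(BJ)/def2-SVP in the gas phase that comes to 31.0 kcal/mol. On the height of the saddle point, the blind forecast of 27.0 kcal/mol for the barrier in electronic energy above the minimum at the reactant end of the path at B3LYP-D3(BJ)/def2-SVP in the gas phase came out 0.7 kcal/mol too low, which counts as a hit.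

What about the shape of the whole path? The blind forecast that the path would run in one stage holds: the path has a single stage.

Now go over the top and look once more at C8-C1. 95% into the stretch of the path in which the bonds change, the electronic energy at B3LYP-D3(BJ)/def2-SVP in the gas phase stands at 17.7 kcal/mol above the minimum at the reactant end of the path; C8-C1 is 2.52 Å long (bond order 0.10). The point at 95% of that stretch is not the path's end: its energy stands 11.3 kcal/mol above the minimum at the product end of the path. For the whole step, the calculation has a reaction energy in electronic energy between the minima at the two ends of the path at B3LYP-D3(BJ)/def2-SVP in the gas phase that comes to 6.4 kcal/mol.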